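Start with the drawing: `COC(=O)C[N+:4](=[CH2:5])[O-:1].C/[CH:2]=[CH:3]/C>>COC(=O)C[N:4]1[CH2:5][C@H:2](C)[C@@H:3](C)[O:1]1`. On the left, C5 is a bare methylene end, double-bonded to N4. N4 carries a formal plus charge, O1 carries a formal minus charge, and the third group on N4 is a methylene bearing the methyl ester group. In the other partner, C2 and C3 each hold one methyl group, trans across the double bond. The new bonds are C5-C2 and O1-C3, while C5-N4 drops to a single bond and C2-C3 drops to a single bond. The product holds a five-membered ring with nitrogen and oxygen as neighbours.

The step drawn here, read from left to right, is a 1,3-dipolar cycloaddition of a nitrone to an alkene.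

From these structures the forecaster reasoned that the open methylene end at C5 should help the approach. The forecaster judged that an ester group sitting off the dipole would not accelerate the step strongly. An alkene with no activation in either direction should give mediocre frontier orbital interactions, and its two methyl groups should add some resistance as the carbons approach. For the reaction energy, the forecaster reasoned that trading two pi bonds for two new single bonds would make the step run downhill. It expected the weak nitrogen-oxygen single bond to temper that release, and the two adjacent methyl groups should reduce it somewhat further.

So what does "the barrier" mean for this saddle point? Convention for these notes: unless something else is named, barriers are counted from the separated molecules and given in electronic energy, in the gas phase, at ωB97M-V/def2-TZVP//B3LYP-D3(BJ)/def2-SVP. The calculation finds a barrier that comes to 14.8 kcal/mol above the separated molecules, in electronic energy at ωB97M-V/def2-TZVP//B3LYP-D3(BJ)/def2-SVP in the gas phase.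

The blind forecast of 17.0 kcal/mol for the barrier in electronic energy above the separated molecules at ωB97M-V/def2-TZVP//B3LYP-D3(BJ)/def2-SVP in the gas phase turned out 2.2 kcal/mol too high.

Next question: how far does the number move when the energy is recomputed on the same structures? On the geometries optimised at B3LYP-D3(BJ)/def2-SVP, the saddle point's and those of the minima on both sides, the barrier in electronic energy above the separated molecules in the gas phase comes to 8.4 kcal/mol at B3LYP-D3(BJ)/def2-SVP, 13.6 kcal/mol at M06-2X/6-311+G(d,p), 10.5 kcal/mol at M06-2X/6-31G(d), 16.4 kcal/mol at ωB97X-D/def2-TZVP and 14.8 kcal/mol at ωB97M-V/def2-TZVP. Now the shifts, one at a time. One functional appears here with two basis sets. With B3LYP-D3(BJ)/def2-SVP as the reference, M06-2X/6-31G(d)//B3LYP-D3(BJ)/def2-SVP gives a barrier, counted from the separated molecules, that is 2.1 kcal/mol higher, in electronic energy in the gas phase. For its other basis set, with B3LYP-D3(BJ)/def2-SVP as the reference, M06-2X/6-311+G(d,p)//B3LYP-D3(BJ)/def2-SVP gives a barrier, counted from the separated molecules, that is 5.2 kcal/mol higher, in electronic energy in the gas phase. Then the remaining functional: with B3LYP-D3(BJ)/def2-SVP as the reference, ωB97X-D/def2-TZVP//B3LYP-D3(BJ)/def2-SVP gives a barrier, counted from the separated molecules, that is 8.0 kcal/mol higher, in electronic energy in the gas phase.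

Where does the step lead? The ring product, so on to the reaction energies. The path ends with a reaction energy of -32.3 kcal/mol between the minima at the two ends of the path, in electronic energy at ωB97M-V/def2-TZVP//B3LYP-D3(BJ)/def2-SVP in the gas phase. The same path also has a reaction energy of -26.0 kcal/mol between the minima at the two ends of the path, in electronic energy at B3LYP-D3(BJ)/def2-SVP in the gas phase. The step also carries a reaction energy of -38.6 kcal/mol between the separate, relaxed molecules of the two sides, in electronic energy at ωB97M-V/def2-TZVP//B3LYP-D3(BJ)/def2-SVP in the gas phase.

The blind forecast of -31.0 kcal/mol for the reaction energy in electronic energy between the separate, relaxed molecules of the two sides at ωB97M-V/def2-TZVP//B3LYP-D3(BJ)/def2-SVP in the gas phase turned out 7.6 kcal/mol too high.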